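In `CCC(=O)[C:8](=[CH2:3])[CH2:6][S@@:4](C)=[O:2]>>CCC(=O)[C:8]([CH2:3][O:2][S:4]C)=[CH2:6]`, C3-O2 forms and C6-S4 breaks. As drawn, from left to right, this step is a [2,3]-sigmatropic rearrangement of an allylic sulfoxide or selenoxide (the Mislow-Evans type). The reactant is a ketone whose propanoyl group sits on C8, the middle carbon of an allyl unit. C8 is joined by a double bond to the terminal methylene carbon C3 and by a single bond to the methylene carbon C6, which carries the sulfur S4. S4 is a stereocentre as drawn, bound to C6, to a methyl group and to O2 by a double bond. The product is a sulfenate ester: O2 stands between C3 and S4, and S4 is bound to O2 and a methyl group, with no stereo mark. C8-C6 rises to a double bond, and C6 is the terminal methylene carbon of the product. C3-C8 drops to a single bond, and S4-O2 drops to a single bond. At the saddle point, the reacting atoms C3, C8, C6, S4 and O2 form a ring of five atoms. A barrier is counted from the reactant at its lowest located minimum; every barrier here is an electronic energy at B3LYP-D3(BJ)/def2-SVP; nothing was optimised in a solvent model: the gas-phase geometries are kept, and the energy in such a model is computed on them as they are. The barrier of this step is 15.2 kcal/mol in the gas phase, 15.8 kcal/mol in a conductor-like polarizable continuum model of toluene; that makes a shift of +0.6 kcal/mol. In the class as counted, 157 steps, a median shift of +1.5 kcal/mol is found, and a span of +1.0 kcal/mol to +1.8 kcal/mol for eight of ten; this step, itself counted, lies below that span. With a further step of the class in view, to get the barrier in the conductor-like model of toluene, add 1.5 kcal/mol to the one in the gas phase, the margin being 0.5 kcal/mol (so far does the span reach from its median); what the margin covers is the shift's spread among the counted steps, not a model's error. For the step at hand, 15.2 kcal/mol plus 1.5 kcal/mol gives 16.7 kcal/mol; the calculation in the conductor-like model of toluene gives 15.8 kcal/mol; the gap, 0.9 kcal/mol, lies outside the margin; with nothing added the gap would be 0.6 kcal/mol: on this step the rule does worse than leaving the barrier as it is. B3LYP-D3(BJ)/def2-SVP puts this step's gas-phase barrier too low: on the same geometries ωB97M-V/def2-TZVP gives 26.3 kcal/mol.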